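What exactly is on the page has to be settled before anything else: `C[C:8]1=[C:7](C(F)(F)F)[C@H:5]2[O:11][C:6](=O)[C@:1]1(Cl)[CH:9]=[CH:4]2>>O=[C:6]=[O:11].C[c:8]1[c:1](Cl)[cH:9][cH:4][cH:5][c:7]1C(F)(F)F`. On seeing this, the forecaster thought that the bridge would leave as a very stable linear molecule and that the carbon ring of C1, C8, C7, C5, C4 and C9 would become aromatic.

The step drawn here, read from left to right, is a retro-Diels-Alder loss of carbon dioxide from the bicyclic adduct of a 2-pyrone and an alkyne.

Which atoms carry what? C1 bears the chlorine and is bonded to C8, C9 and the carbonyl carbon C6. C5 bears a hydrogen and is bonded to C4, C7 and the ring oxygen O11. C6 and O11 are bonded to each other and form the bridge between C1 and C5. C8 carries the methyl group, and C7 carries the trifluoromethyl group. The ring has two drawn double bonds, C8-C7 and C9-C4. The two bonds that break are C1-C6 and C5-O11, and no bond forms.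

What could one say from this alone? The forecaster reasoned that the transition state should be early because the product side is so strongly favoured. It expected both breaking bonds to be stretched only moderately. The forecaster judged that the barrier should stand below that of a plain hydrocarbon cleaving in the same manner. It expected the two scissions to be uneven. The forecaster reasoned that C1-C6 should be the weaker bond because it joins a quaternary chlorine-bearing carbon to the carbonyl carbon. It expected that bond to be clearly the longer of the two at the transition state. C5-O11 was thought to be the stronger bond, and it should stay the shorter one.

Each of those claims needs a number of its own. Does anything sit between the two ends of the path? The path has a single stage. Is the saddle point a genuine one, and what moves in it? The optimised structure has a single imaginary frequency of 628i cm-1. Of the stretching of the two breaking bonds in the imaginary mode, C1-C6 makes up 50%, and of the stretching of the two breaking bonds in the imaginary mode, C5-O11 makes up 50%.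

How long is C1-C6 at the start, and how long at the top? The calculation starts from C1-C6 measuring 1.57 Å at the reactant end of the path and arrives at C1-C6 measuring 1.83 Å at the transition state. The forecast of 2.30 Å for C1-C6 is 0.47 Å longer than the calculated value.

And the carbon-oxygen bond? Here the computed path runs from C5-O11 measuring 1.46 Å at the reactant end of the path to C5-O11 measuring 1.86 Å at the transition state. The forecast of 2.02 Å for C5-O11 is 0.16 Å longer than the calculated value.

Before any energy can mean anything, the convention has to be fixed: energies are given in electronic energy at ωB97M-V/def2-TZVP//B3LYP-D3(BJ)/def2-SVP in the gas phase, unless something else is named, and a barrier is counted from the minimum at the reactant end of the path. What separates the two ends of the path? The calculation places a reaction energy of -50.2 kcal/mol in electronic energy between the minima at the two ends of the path at ωB97M-V/def2-TZVP//B3LYP-D3(BJ)/def2-SVP in the gas phase. How high is the climb to the saddle point? The answer is an 18.4 kcal/mol barrier in electronic energy above the minimum at the reactant end of the path at ωB97M-V/def2-TZVP//B3LYP-D3(BJ)/def2-SVP in the gas phase. The blind forecast of 27.0 kcal/mol for the barrier in electronic energy above the minimum at the reactant end of the path at ωB97M-V/def2-TZVP//B3LYP-D3(BJ)/def2-SVP in the gas phase lies 8.6 kcal/mol over the calculated value.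

One question remains: where on the path does the saddle point stand? Lengths alone cannot say how much of a bond is still there, so bond orders have to be asked. The charges are IAO charges and the bond orders are of Wiberg's kind, in the IAO basis, at B3LYP-D3(BJ)/def2-SVP. The bond order of C1-C6 at the transition state, 0.57, is larger than that of C5-O11, 0.48. The blind forecast that C1-C6 would be the weaker and clearly longer breaking bond does not hold at the transition state. What has happened meanwhile in the ring and in the departing fragment? The saddle point has a C9-C4 bond order of 1.73 at the transition state and a C8-C7 bond order of 1.60, along with an O11-C6 bond order of 1.41. How far have the breaking bonds come? C1-C6 stands at 35% of its change in bond order, and C5-O11 stands at 46% of its change in bond order. The two breaking bonds have made 41% of their change in bond order on average. The blind forecast that the transition state would be early does not hold: the transition state is central.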